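I begin with the step as drawn: `[CH2:5]=[O+:9][O-:2].c1cc([CH:8]=[CH2:3])co1>>c1cc([C@H:8]2[CH2:5][O:9][O:2][CH2:3]2)co1`.

At first glance the forecaster thought that a weak pi system would give way to two strong sigma bonds. It reasoned that the step should release a great deal of energy.

As drawn, from left to right, this step is a 1,3-dipolar cycloaddition of a carbonyl oxide to an alkene.

Partner A is `[CH2:5]=[O+:9][O-:2]`, which bears O2, C5 and O9, and partner B is `[CH2:3]=[CH:8]c1ccoc1`, which bears C3 and C8.

I read the drawing before going on. C5 carries a double bond to O9. O9 bears the formal plus charge. O2 bears the formal minus charge and is bonded only to O9. C8 and C3 are the two carbons of the vinyl group. C8 carries the furan ring. That ring takes no part in the bonds that change. Two bonds form: C5-C8 and O2-C3. C5-O9 drops to a single bond. C8-C3 drops to a single bond. The product holds a new five-membered ring with two oxygens side by side.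

Now the forecast for the saddle point. The forecaster concluded that the transition state would be early, with long forming bonds. It reasoned that O2 and C3 would be the electron-rich ends of their partners. It expected O2-C3 to develop further and to be the shorter contact. It reasoned that C8 could spread a developing positive charge into the furan ring. The forecaster expected C5-C8 to lag and to stay the longer contact. It judged that a very reactive dipole and a conjugated alkene should cross their barrier with ease.

That is the forecast. I turn to energy now. What follows is enthalpy at ωB97M-V/def2-TZVP on geometries from B3LYP-D3(BJ)/def2-SVP in the gas phase wherever nothing else is named, with each barrier counted from the separated molecules.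

I take the whole step before its barrier. The calculation finds a reaction energy of -64.3 kcal/mol in enthalpy between the separate, relaxed molecules of the two sides at ωB97M-V/def2-TZVP//B3LYP-D3(BJ)/def2-SVP in the gas phase.

How high is the saddle point? The climb out of the complex comes out as a 3.4 kcal/mol barrier in enthalpy above the complex of the two partners at ωB97M-V/def2-TZVP//B3LYP-D3(BJ)/def2-SVP in the gas phase. The same saddle point also carries a -1.4 kcal/mol barrier in enthalpy above the separated molecules at ωB97M-V/def2-TZVP//B3LYP-D3(BJ)/def2-SVP in the gas phase. The blind forecast of 4.0 kcal/mol for the barrier in enthalpy above the separated molecules at ωB97M-V/def2-TZVP//B3LYP-D3(BJ)/def2-SVP in the gas phase came out 5.4 kcal/mol too high.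

Counted from the separated molecules this barrier is negative: the two first bind to a complex 4.8 kcal/mol below them, and the saddle point still lies below where they started.

What does the saddle point look like? It is a true saddle, with a single imaginary frequency of 214i cm-1. I start with the carbon-carbon contact. The optimised structure has a C5-C8 distance of 2.44 Å at the transition state. The forecast of 2.48 Å for C5-C8 came out 0.04 Å too long, which counts as a hit. The closed ring has a C5-C8 distance of 1.55 Å at the product end of the path.

Next comes the carbon-oxygen contact. Here I read an O2-C3 distance of 2.35 Å at the transition state. The forecast of 2.18 Å for O2-C3 came out 0.17 Å too short. The same ring has an O2-C3 distance of 1.42 Å at the product end of the path.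

What does it cost to reach this geometry? Each partner has to deform, and the electronic distortion energy of partner A at B3LYP-D3(BJ)/def2-SVP in the gas phase, 3.6 kcal/mol, and that of partner B, 3.3 kcal/mol, are about the same. Once deformed, the two meet with an electronic interaction energy of -12.0 kcal/mol between the two distorted partners at the transition state at B3LYP-D3(BJ)/def2-SVP in the gas phase.

Which orbital pair stands closest? The gap from the HOMO of partner B to the LUMO of partner A at B3LYP-D3(BJ)/def2-SVP, 3.5 eV, is smaller than the gap from the HOMO of partner A to the LUMO of partner B at B3LYP-D3(BJ)/def2-SVP, 5.9 eV.

Now I need a scale for the electrons. The charges are IAO charges and the bond orders are of Wiberg's kind, in the IAO basis, at B3LYP-D3(BJ)/def2-SVP.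

Which way does charge go? Partner B has given up 0.06 e of charge at the transition state, and partner A has taken up 0.06 e of charge at the transition state.

I check the two bonds drawn double. The saddle point has a C5-O9 bond order of 1.43 at the transition state and a C8-C3 bond order of 1.66.

Then the two new bonds. I find a C5-C8 bond order of 0.20 and an O2-C3 bond order of 0.21. At the transition state, O2-C3 and C5-C8 are about equally far along. The two forming bonds have made 20% of their change in bond order on average at the transition state.

One question remains, the position of the saddle point on the path. The blind forecast that the transition state would be early holds: this is an early transition state.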